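A: The opening thought comes from one look at the drawing: `[H]/N=C(C)\[C:5](C)=[N:9]/[CH:7]=[C:1](C)C>>[H]/N=C(/C)[C:5]1(C)[N:9]=[CH:7][C:1]1(C)C`. The forecaster thought of a four-electron electrocyclic ring closure.

B: Which atoms are the ends of the chain?

A: The chain runs from C5 through N9 and C7 to C1. C5 and C1 are the two ends, and C5-C1 is the new bond. C7-N9 rises to a double bond, while C1-C7 and C5-N9 each drop to a single bond. The ring that closes has four atoms.

B: What do the two ends carry?

A: C1 bears two methyl groups. C5 bears a methyl group and the exocyclic imine.

B: What cost did the forecaster see in all that?

A: The forecaster reasoned that closing a four-membered ring would be costly. It argued that the groups on both ends would get in each other's way as the ends approached. Loss of conjugation between the exocyclic imine and the chain should cost delocalization energy as well.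

B: Was anything expected to work the other way?

A: The forecaster expected the nitrogen in the chain to lower the barrier somewhat. It weighed these items and guessed one figure for the electronic barrier.

B: And the geometry of the saddle?

A: The forecaster pictured the ends moving in from well apart toward a normal single bond. It reasoned that closures of this kind reached the saddle with the forming bond still stretched, and it guessed a length for that bond. The forecaster concluded that the transition state would be central.

B: Then on to the calculation. On what footing do its energies stand?

A: Barriers are counted from the minimum at the reactant end of the path; unless something else is named they are given in electronic energy, in the gas phase, at ωB97M-V/def2-TZVP//B3LYP-D3(BJ)/def2-SVP. The overall balance of the closure comes out as a 5.2 kcal/mol reaction energy in electronic energy between the minima at the two ends of the path at ωB97M-V/def2-TZVP//B3LYP-D3(BJ)/def2-SVP in the gas phase.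

B: And the climb?

A: The calculation gives a 37.6 kcal/mol barrier in electronic energy above the minimum at the reactant end of the path at ωB97M-V/def2-TZVP//B3LYP-D3(BJ)/def2-SVP in the gas phase. The blind forecast of 40.0 kcal/mol for the barrier in electronic energy above the minimum at the reactant end of the path at ωB97M-V/def2-TZVP//B3LYP-D3(BJ)/def2-SVP in the gas phase lies 2.4 kcal/mol over the calculated value.

B: What kind of saddle is it?

A: The optimised structure has a single imaginary frequency of 361i cm-1, and the path runs in one stage.

B: How long is the new bond?

A: The closed ring carries C5-C1 measuring 1.61 Å at the product end of the path. Along the path the calculation also has C5-C1 measuring 2.18 Å at the transition state. The forecast of 2.15 Å for C5-C1 is 0.03 Å shorter than the calculated value and counts as a hit.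

B: How far have the electrons moved, and how far have the bonds come?

A: The bond orders are of Wiberg's kind, in the IAO basis and the charges are IAO charges, at B3LYP-D3(BJ)/def2-SVP. At one end of the chain the calculation sets -0.01 e on C1 at the reactant end of the path beside 0.01 e on C1 at the transition state. At the other end it sets 0.14 e on C5 at the reactant end of the path beside 0.13 e on C5 at the transition state.

B: And the bonds themselves?

A: The new bond carries a bond order of 0.47 for C5-C1, and C5-C1 stands at 49% of its change in bond order. The three remaining bonds of the ring show a bond order of 1.21 for C1-C7, a bond order of 1.66 for C7-N9 and a bond order of 1.23 for C5-N9. The blind forecast that the transition state would be central holds: the saddle point is central.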